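Bonds to be made and broken, named by the labels of `CS[C:4](=[S:7])[O:5][C@@:3](C)(C(C)C)[CH3:1]>>CS[C:4]([SH:7])=[O:5].CC(C)[C:3](C)=[CH2:1]`: H1-S7 is made, H1-C1 and C3-O5 are broken.

As drawn, from left to right, this step is a Chugaev elimination.

What is the starting molecule? It is one neutral molecule built around the carbon C4. C4 carries a methylthio group, a double bond to the sulfur S7 and a single bond to the oxygen O5. O5 in turn links C4 to C3.

What sits at C3? C3 bears no hydrogen of its own. Its four neighbours are O5, a methyl group, an isopropyl group and C1. C1 is itself a methyl carbon, and H1 is one of its three hydrogens. The methylthio group and the isopropyl group are drawn alike on both sides of the arrow.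

Which atoms react? There are six: H1, C1, C3, O5, C4 and S7. In the reactant they form an open chain in that order, with S7 and H1 at its two ends. At the saddle point these reacting atoms form a ring of six atoms.

What becomes of the bonds that are neither made nor broken outright? C1-C3 rises to a double bond. O5-C4 also rises to a double bond, and C4-S7 drops to a single bond.

What is new in the products? With C3-O5 gone, two molecules stand where there was one. One is an alkene with a terminal methylene, C1, and with the methyl and isopropyl groups on C3. The other has a carbonyl group at C4, and its sulfur S7 now bears the former H1.

In this class one molecule passes through the saddle point; level, geometries and harmonic frequencies: B3LYP-D3(BJ)/def2-SVP, gas phase; both barriers count from the reactant at its lowest located minimum.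

Vibrations keep half a quantum each even at absolute zero: the zero-point energy; its change on the way to the saddle point goes into the barrier.

27.4 kcal/mol in electronic energy, 23.5 kcal/mol with zero-point energy: a correction of -3.9 kcal/mol.

Four in five of 109 counted reactions of the class show a correction from -5.2 kcal/mol to -3.6 kcal/mol, median -4.5 kcal/mol.

Among these reactions a correction of -4.5 kcal/mol brought the electronic barrier to the one with zero-point energy, within a margin of 0.9 kcal/mol, in at least four cases in five.

What the median correction gives here, 22.9 kcal/mol, misses the computed 23.5 kcal/mol by 0.6 kcal/mol: inside the margin.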